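Of the bonds that change at boron in this step, which one moves ahead of the other on the way to the transition state?

The step as drawn is `C1CO[B:1]([CH2:2][C:8]#[CH:4])O1.FC(F)[CH:9]=[O:7]>>FC(F)[C@H:9]([CH:4]=[C:8]=[CH2:2])[O:7][B:1]1OCCO1`. The step drawn here, read from left to right, is a propargylboration of an aldehyde, in which the far end of the triple bond takes the carbonyl carbon over a ring of six. Partner A is `[CH:4]#[C:8][CH2:2][B:1]1OCCO1`, which bears B1, C2, C4 and C8, and partner B is `[O:7]=[CH:9]C(F)F`, which bears O7 and C9.

In partner A, B1 belongs to a ring of five atoms and is bonded to two ring oxygens and to the methylene carbon C2. C2 is joined to C8, and C8 is triple-bonded to the terminal carbon C4. In partner B, C9 is the carbonyl carbon, bonded to O7 and carrying the difluoromethyl group. Two bonds form, C4-C9 and B1-O7, and one breaks, C2-B1. Over the same step O7-C9 drops to a single bond, C8-C2 rises to a double bond, and C4-C8 goes from triple to double as drawn. B1 ends bonded to three oxygens. Which partner gives up charge to the other? How far has each bond come at the transition state? What does it cost to bring each partner into shape, and how high is the barrier?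

At the transition state the reacting atoms form a ring of six atoms. The optimised structure has lengths of 2.31 Å for C4-C9 and 1.61 Å for B1-O7 and 1.70 Å for C2-B1 at the transition state. The saddle point carries a single imaginary frequency of 220i cm-1, and in that mode C4-C9 makes up 81% of the stretching of the three forming and breaking bonds in the imaginary mode.

Bond orders are Wiberg bond orders in the IAO basis and charges are IAO charges, at B3LYP-D3(BJ)/def2-SVP. Bond by bond, B1-O7 stands at 54% of its change in bond order at the transition state, C4-C9 stands at 23% of its change in bond order, and C2-B1 stands at 22% of its change in bond order. At boron, B1-O7 is further along than C2-B1 at the transition state, and along the path C2-B1 lags behind B1-O7. The path has a single stage, and the transition state is early.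

Which way has charge moved between the partners? Partner B has given up 0.08 e of charge at the transition state, and partner A has taken up 0.08 e of charge at the transition state. The frontier orbitals offer two pairings: the gap from the HOMO of partner B to the LUMO of partner A at B3LYP-D3(BJ)/def2-SVP, 8.6 eV, is larger than the gap from the HOMO of partner A to the LUMO of partner B at B3LYP-D3(BJ)/def2-SVP, 5.1 eV.

Now the energies. The setting, unless another is named: enthalpy, ωB97X-D/def2-SVP//B3LYP-D3(BJ)/def2-SVP, the gas phase, with a barrier measured from the complex of the two partners. Bending the partners into their shapes at the saddle point comes at a price: the electronic distortion energy of partner B at B3LYP-D3(BJ)/def2-SVP in the gas phase, 7.8 kcal/mol, is smaller than that of partner A, 28.5 kcal/mol. Set against that price, the calculation finds an electronic interaction energy of -38.4 kcal/mol between the two distorted partners at the transition state at B3LYP-D3(BJ)/def2-SVP in the gas phase.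

How high is the step? The calculation gives a barrier of 11.9 kcal/mol in enthalpy above the complex of the two partners at ωB97X-D/def2-SVP//B3LYP-D3(BJ)/def2-SVP in the gas phase. The step ends with a reaction energy that comes to -39.6 kcal/mol in enthalpy between the minima at the two ends of the path at ωB97X-D/def2-SVP//B3LYP-D3(BJ)/def2-SVP in the gas phase.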